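`[H]/N=[C:7](\C)[CH:11](O)[C:4](C)=[O:9]>>[H]/N=[C:7](\C)[O:9]/[C:4](C)=[CH:11]/O` is the first reaction of this case, and `Cc1c[cH:5][nH:10]c1>>CC1=C[NH2+:10][C-:5]=C1` is the second reaction. Each is written with labels on the atoms whose bonds change. The discussion keeps to what these drawings, and the calculations made on them, have to say.

The first reaction starts from `[H]/N=[C:7](\C)[CH:11](O)[C:4](C)=[O:9]`, an open chain with three functional carbons in a row. C7 is an imine carbon. It is doubly bonded to a nitrogen that carries one hydrogen, and it bears a methyl group. C7 is joined to C11, a carbon with one hydrogen and a hydroxyl group. C11 in turn is joined to C4, a ketone carbon that bears the other methyl group and is doubly bonded to O9. In the rearrangement C7-O9 forms and C7-C11 breaks: the imine carbon, with its methyl group and its nitrogen, leaves carbon and arrives at oxygen. C4-C11 rises to a double bond, and C4-O9 drops to a single bond. The reacting atoms C7, C11, C4 and O9 form a ring of four at the saddle point. In the product `[H]/N=[C:7](\C)[O:9]/[C:4](C)=[CH:11]/O` the ketone is gone. O9 is now a bridge between C7 and C4, and C11, still holding its hydrogen and its hydroxyl group, is one end of a carbon-carbon double bond, the arrangement of an enol. The carbon-nitrogen double bond, both methyl groups and every bond to hydrogen are drawn the same on both sides of the arrow.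

All barriers here stand at ωB97M-V/def2-TZVP on geometries from B3LYP-D3(BJ)/def2-SVP in the gas phase; each barrier is counted from the minimum at the reactant end of the path. Zero-point and thermal terms come from a frequency calculation at B3LYP-D3(BJ)/def2-SVP, at 298.15 K. From electronic energy to free energy, the first reaction's barrier in kcal/mol reads 83.2 (electronic energy), 80.8 (zero-point energy added), 80.8 (enthalpy), 81.1 (free energy, harmonic, 1 atm), 80.9 (free energy, low modes after Grimme, 1 M).

The second reaction starts from `Cc1c[cH:5][nH:10]c1`, a pyrrole with a methyl group on one of the two ring carbons that are not joined to nitrogen. The ring has five atoms, four carbons and one nitrogen. That nitrogen is N10, and it carries a hydrogen of its own. C5 is the ring carbon next to N10 whose other neighbour is the unsubstituted ring carbon, and it carries H5. N10-H5 forms and C5-H5 breaks, a move of the hydrogen between two neighbouring ring atoms. C5, H5 and N10 are the reacting atoms, and they form a ring of three at the saddle point. In the product `CC1=C[NH2+:10][C-:5]=C1` N10 carries two hydrogens and a formal positive charge, while C5 carries no hydrogen and a formal negative charge. The remaining ring bonds are drawn as two localised double bonds, one from C5 to its carbon neighbour and one between the methyl-bearing carbon and the other carbon next to N10. The ring is kept, the methyl group is untouched, and the molecule stays neutral overall.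

The barrier of the second reaction, kind by kind, in kcal/mol: 87.6 (electronic energy), 83.9 (with zero-point energy), 83.9 (enthalpy), 83.9 (free energy, harmonic, 1 atm), 83.9 (free energy, low modes after Grimme, 1 M). A move of the standard state from 1 atm to 1 M changes neither free-energy barrier: one species goes in and one saddle point comes out in each reaction. What is left of the last step once the standard state is set aside, -0.2 in the first reaction and 0.0 kcal/mol in the second, is the low modes' treatment after Grimme.

Read off the drawings, the two cases have some things in common. In each, the same atoms appear on both sides of the arrow in a new connectivity, one bond forms and one breaks, and the migrating atom passes between two atoms that were already linked, directly in the pyrrole and through one carbon in the chain. They also differ in many respects, and the pair isolates none of these from the others. The first reaction is that of an open chain with three heteroatoms. What migrates in it is a carbon with its substituents, a carbonyl group is exchanged for an enol and an oxygen bridge, and neither side carries a formal charge. The second reaction is that of a ring with one heteroatom. What migrates is a single hydrogen, and the product is drawn with two formal charges that the reactant lacks. On the point of what migrates, in the second reaction a hydrogen is among the atoms whose bonds form or break, in the first reaction none is; both start from one molecule and end as one.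

With the carbon shift set beside the hydrogen shift, the calculation finds that the second reaction's barrier is the higher in both: by 4.4 kcal/mol in electronic energy and by 3.0 kcal/mol in free energy (low modes after Grimme, 1 M), a gap narrower by 1.4 kcal/mol. For the migration of the imine carbon through its ring of four, -2.4 kcal/mol is the first reaction's zero-point step; the 2,894 reactions from one molecule with no hydrogen among the atoms whose bonds form or break, whose changing bonds close a ring of four, have a median of -1.9, with the first tenth at -3.3 and the last at -0.8 kcal/mol: it lies between the two tenths. The pyrrole's hydrogen shift has a computed family of its own: among the 624 reactions from one molecule, where a hydrogen goes from carbon to nitrogen, the zero-point step has a median of -3.9 and its first and last tenth at -4.9 and -3.1 kcal/mol: the second reaction's, -3.7 kcal/mol, lies between these two tenths. When the carbon migration and the hydrogen migration are placed side by side, adding zero-point energy moves the second reaction's barrier by -3.7 and the first reaction's by -2.4 kcal/mol: the second reaction's step is the lower by 1.3 kcal/mol. Counted off the drawings, the open-chain reactant has nine bonds to hydrogen and the pyrrole seven, and above 2,500 cm-1 the first reaction has nine modes in the reactant and nine at the saddle point, the second seven and six; in both the first count equals the number of bonds to hydrogen atoms. C5-H5 is the bond to hydrogen that breaks in the second reaction, and in the computed spectra of the two zero-point steps the modes above 2,500 cm-1 give +0.8 in the first reaction and -4.8 kcal/mol in the second, 5.6 kcal/mol apart, the lower in the second reaction; all other modes together give -3.2 in the first and +1.1 kcal/mol in the second. In the computed pair, as in 79 of 100 pairs of this kind, the reaction with a hydrogen among the atoms whose bonds form or break has the lower zero-point step. In the second reaction the bond to hydrogen that is being broken has lost its stiff stretch at the saddle point: that motion has become the way over the barrier; half a quantum of a stretch near 3,000 cm-1, some 4 kcal/mol, is no longer there to be paid.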